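The dipole `C[C:8](C#N)=[N+:9]=[N-:4]` carries a methyl group and a cyano group on its carbon terminus C8, which is joined through the central nitrogen N9 to the terminal nitrogen N4. The alkyne `N#C[C:2]#[CH:6]` has two unlike ends: C2 bears a cyano group, C6 bears only a hydrogen atom. Both ends of the dipole must bond to the triple bond, and the reacting atoms form a ring of five atoms at the transition state in either orientation.

The fork lies in which alkyne carbon meets which end of the dipole. On the substituted carbon at nitrogen path, C8-C6 forms and N4-C2 forms, which gives `C[C@:8]1(C#N)[CH:6]=[C:2](C#N)[N:4]=[N:9]1`, with the cyano-bearing ring carbon next to nitrogen. On the substituted carbon at carbon path, C8-C2 forms and N4-C6 forms, which gives `C[C@:8]1(C#N)[N:9]=[N:4][CH:6]=[C:2]1C#N`, where the two cyano-bearing carbons are neighbours. In both products C8 is a ring carbon with four substituents, the C8-N9 double bond has become a single bond, and the former triple bond is drawn as a double bond.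

From the structures alone, the forecaster reasoned that C8 would be the nucleophilic end of the dipole and N4 the electrophilic one. It reasoned that the cyano group of the alkyne would pull electron density toward itself, so that C6 should be the acceptor site. Pairing C8 with C6 and N4 with C2 would then be the electronically suited arrangement. The forecaster thought that the cyano group on C8 would weaken this discrimination but would leave its direction unchanged. It also expected the approach of the substituted C8 to the unsubstituted C6 to leave more room than an approach to C2, where the substituents of both carbons would meet. The forecaster expected that the substituted carbon at nitrogen path would have the lower barrier by a clear margin.

For the energies, what follows is electronic energy at ωB97M-V/def2-TZVP on geometries from B3LYP-D3(BJ)/def2-SVP in the gas phase wherever nothing else is named, with each barrier counted from the separated molecules. On the two barriers, the blind forecast that the substituted carbon at nitrogen path would have the lower barrier does not hold: the barrier in electronic energy above the separated molecules at ωB97M-V/def2-TZVP//B3LYP-D3(BJ)/def2-SVP in the gas phase on the substituted carbon at carbon path, 14.6 kcal/mol, and that on the substituted carbon at nitrogen path, 14.3 kcal/mol, are about the same.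

The calculation states the gap directly: the barrier in electronic energy above the separated molecules at ωB97M-V/def2-TZVP//B3LYP-D3(BJ)/def2-SVP in the gas phase of the substituted carbon at nitrogen path and that of the substituted carbon at carbon path lie 0.3 kcal/mol apart, which counts as about the same. As to a choice between the orientations, the substituted carbon at nitrogen path and the substituted carbon at carbon path lie too close to name a winner. On the product side, the reaction energy in electronic energy between the separate, relaxed molecules of the two sides at ωB97M-V/def2-TZVP//B3LYP-D3(BJ)/def2-SVP in the gas phase on the substituted carbon at carbon path, -50.8 kcal/mol, and that on the substituted carbon at nitrogen path, -49.9 kcal/mol, are about the same.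

What do the two transition states look like? In what follows, by bond order is meant the Wiberg bond order in the IAO basis, by charge the IAO charge, at B3LYP-D3(BJ)/def2-SVP. With respect to position along the path, the transition state is early in both paths. For the new bonds of one orientation, C8-C6 stands at 34% of its change in bond order at the transition state of the substituted carbon at nitrogen path, and N4-C2 stands at 20% of its change in bond order. In the other orientation, C8-C2 stands at 26% of its change in bond order at the transition state of the substituted carbon at carbon path, and N4-C6 stands at 30% of its change in bond order.

The charges on the two ends of the dipole can be set side by side. At the carbon terminus, the charge on C8 at the transition state of the substituted carbon at carbon path, 0.01 e, and that at the transition state of the substituted carbon at nitrogen path, 0.01 e, are about the same. At the terminal nitrogen, the charge on N4 at the transition state of the substituted carbon at nitrogen path, -0.01 e, is more positive than that at the transition state of the substituted carbon at carbon path, -0.04 e. On the alkyne carbons, the optimised saddle point has a charge of -0.16 e on C6 at the transition state of the substituted carbon at nitrogen path and a charge of -0.10 e on C2. Its rival has a charge of -0.15 e on C6 at the transition state of the substituted carbon at carbon path and a charge of -0.10 e on C2.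

The barriers are also available at the level of the geometries themselves, where the barrier in electronic energy above the separated molecules at B3LYP-D3(BJ)/def2-SVP in the gas phase on the substituted carbon at carbon path, 11.8 kcal/mol, and that on the substituted carbon at nitrogen path, 11.4 kcal/mol, are about the same.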